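`[H]/N=[C:4](N)\[CH:6]=[C:1](\N)[CH:7]=O`

In the reactant, C1 bears an amino group and the formyl carbon C7, and a drawn double bond joins it to C6, a carbon that carries one hydrogen. On its other side C6 is bonded to C4. C4 is the carbon of an amidine unit: it bears an amino group and an imine nitrogen with its hydrogen. The four carbons thus form a chain in the order C4, C6, C1, C7, and the formyl oxygen stands on C7 at the far end. The reaction as drawn is `[H]/N=[C:4](N)\[CH:6]=[C:1](\N)[CH:7]=O>>[H]/N=[C:4](/N)[CH:7]=O.N[C:1]#[CH:6]`. On the right, C7 with its oxygen is bonded to C4, and the amidine unit keeps both of its nitrogens. The second fragment holds C1 and C6 alone, with the amino group still on C1: it is the alkyne `C#CN`.

The drawing fixes the bonds at stake. C4-C7 forms, while C4-C6 and C1-C7 break, all in the same step. C1-C6 is drawn double on the left and triple on the right. At the transition state the reacting atoms C4, C6, C1 and C7 form a ring of four atoms.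

The forecaster reasoned that a four-centre array of this kind would be poorly stabilised. It reasoned that the conjugation from the amino groups through the carbon-carbon double bond into the formyl group would be lost, but that premise is mistaken: the amino groups are only cross-conjugated with the formyl group. On the forecaster's reasoning, the alkyne should also be a high-energy, weakly conjugated fragment, and the barrier should carry both costs. The forecaster reasoned that C1-C7 would be the bond most easily loosened. The bridging of C7 toward C4 should stretch C1-C7 first. C4-C6 should let go only after the new C4-C7 contact had been established. The forecaster concluded that the path would run in two stages. The forecaster reasoned that the step would be strongly uphill toward the alkyne, so the transition state should resemble the products and lie late.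

The path can now be followed from the reactant end. Unless something else is named, an energy here is an electronic energy at B3LYP-D3(BJ)/def2-SVP in the gas phase, and a barrier is counted from the minimum at the reactant end of the path. By bond order is meant the Wiberg bond order in the IAO basis, by charge the IAO charge. Three contacts among the reacting atoms are the ones to watch: the unbonded pair C4 and C7, and the drawn bonds C4-C6 and C1-C7. On the climb, at 25% of the stretch of the path in which the bonds change the electronic energy at B3LYP-D3(BJ)/def2-SVP in the gas phase is 14.6 kcal/mol above the minimum at the reactant end of the path, with C4-C7 at 2.54 Å (bond order 0.02), C4-C6 at 1.52 Å (0.97), C1-C7 at 1.50 Å (0.95).

Attention moves next to the top of the climb, and the same three contacts are read there. Where does the transition state lie? The transition state lies at 71% of the stretch of the path in which the bonds change. At 71% of the stretch of the path in which the bonds change the electronic energy at B3LYP-D3(BJ)/def2-SVP in the gas phase is 96.4 kcal/mol above the minimum at the reactant end of the path, with C4-C7 at 1.76 Å (bond order 0.62), C4-C6 at 2.12 Å (0.27), C1-C7 at 1.59 Å (0.75). The point at 71% of that stretch is not the path's end: its energy stands 55.6 kcal/mol above the minimum at the product end of the path. The step carries a reaction energy in electronic energy between the minima at the two ends of the path at B3LYP-D3(BJ)/def2-SVP in the gas phase that comes to 40.8 kcal/mol.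

How high is the barrier of this step? The saddle point gives it a barrier in electronic energy above the minimum at the reactant end of the path at B3LYP-D3(BJ)/def2-SVP in the gas phase that comes to 96.4 kcal/mol. Next to it stands a barrier in electronic energy above the minimum at the reactant end of the path at ωB97M-V/def2-TZVP//B3LYP-D3(BJ)/def2-SVP in the gas phase that comes to 94.1 kcal/mol. On the height of the climb, the blind forecast of 62.0 kcal/mol for the barrier in electronic energy above the minimum at the reactant end of the path at B3LYP-D3(BJ)/def2-SVP in the gas phase was 34.4 kcal/mol too low.

And do the bonds change together or one after the other? Each of the three contacts can be placed on the stretch by a single mark. C4-C6 reaches half of its change at 64% of the stretch of the path in which the bonds change; C4-C7 reaches half of its change at 68% of that stretch; C1-C7 reaches half of its change at 79% of that stretch. The saddle point itself offers a second view of the same contacts. At the transition state, C1-C7 is less advanced than C4-C7, and at the transition state, C1-C7 is less advanced than C4-C6. For the sequence of the two breaking bonds, the blind forecast that C1-C7 would change before C4-C6 along the path has the numbers leaning against it: they put C4-C6 ahead, though not by enough on every measure for a firm call. Turning to the place of the saddle point, the forecast that the transition state would be late does not hold: judged by how far the bond changes have come, the transition state is central. The forecast that the path would run in two stages does not hold: the path has a single stage.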